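You have two alkynes, and a single group tells them apart: `[CH:7]#[C:8]CC(F)(F)F` carries a trifluoromethyl group where `[CH:7]#[C:8]COC(=O)OC` carries a methoxycarbonyloxy group. Where does that group sit? It hangs on the methylene attached to C8, the inner alkyne carbon, one atom away from the carbon that takes on a new bond. The group stands on none of the reacting atoms itself. Both alkynes meet one partner, `[CH2-][N+]#Cc1ccccc1`. Here is the trifluoromethyl case with its atoms labelled: `c1ccc([C:9]#[N+:1][CH2-:6])cc1.FC(F)(F)C[C:8]#[CH:7]>>FC(F)(F)C[C:8]1=[CH:7][CH2:6][N:1]=[C:9]1c1ccccc1`. Read it through. C9 is the carbon bearing the phenyl ring, C6 is the methylene end of the partner, and C7 is the terminal alkyne carbon. Two bonds form, C9-C8 and C6-C7. The product holds a five-membered ring.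

So what does a group on that outer methylene do to the barrier, and what becomes of the two new bonds? Unless the sentence names something else, read every energy as electronic energy at ωB97M-V/def2-TZVP on geometries from B3LYP-D3(BJ)/def2-SVP in the gas phase and every barrier as measured from the separated molecules. In the calculation, from the trifluoromethyl member to the methoxycarbonyloxy member the barrier in electronic energy above the separated molecules at ωB97M-V/def2-TZVP//B3LYP-D3(BJ)/def2-SVP in the gas phase goes down by 2.8 kcal/mol, from 6.8 kcal/mol to 4.0 kcal/mol.

Now look at each transition state. By bond order is meant the Wiberg bond order in the IAO basis, by charge the IAO charge, at B3LYP-D3(BJ)/def2-SVP. The substituted methylene hangs on C8. Take C9-C8 next, then, with C6-C7 beside it at the other alkyne carbon. How long are they? C9-C8 at the transition state of the trifluoromethyl member, 2.48 Å, and C6-C7, 2.46 Å, are about the same. Turn to the other member, and you find that C9-C8 at the transition state of the methoxycarbonyloxy member, 2.45 Å, is shorter than C6-C7, 2.49 Å. How far has each bond come? At the transition state of the trifluoromethyl member, C6-C7 and C9-C8 are about equally far along, and C6-C7 and C9-C8 are about equally far along at the transition state of the methoxycarbonyloxy member. And where on the path do you stand? The transition state is early in both members.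

What about charge? Look at C9, the carbon that meets C8. Here the charge on C9 at the transition state of the methoxycarbonyloxy member, 0.05 e, is more positive than that at the transition state of the trifluoromethyl member, 0.01 e. For the remaining reacting carbons, the two members are about the same in the charge on C6, the charge on C8 and the charge on C7, all at the transition state.

Where does the step end? The two rings are `FC(F)(F)CC1=CCN=C1c1ccccc1` and `COC(=O)OCC1=CCN=C1c1ccccc1`, and the reaction energy in electronic energy between the separate, relaxed molecules of the two sides at ωB97M-V/def2-TZVP//B3LYP-D3(BJ)/def2-SVP in the gas phase for the methoxycarbonyloxy member, -98.1 kcal/mol, is lower than that for the trifluoromethyl member, -95.8 kcal/mol.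

Finally, go back to the barrier and ask how far it hangs on the method. The barrier in electronic energy above the separated molecules at B3LYP-D3(BJ)/def2-SVP in the gas phase for the trifluoromethyl member, 4.2 kcal/mol, is higher than that for the methoxycarbonyloxy member, 0.2 kcal/mol.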